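The alkyne here, `CCO[C:6]#[CH:1]`, carries an ethoxy group on C6, and C1 at the other end bears a hydrogen. Its partner, `C[S:9][OH:4]`, has a methyl group and O4 on S9, and H4 sits on O4. Drawn out, the reaction is `CCO[C:6]#[CH:1].C[S:9][OH:4]>>CCO[C:6](=[CH2:1])[S@@:9](C)=[O:4]`. Reading across the arrow, H4 leaves O4 and ends up on C1, while S9 joins C6. The new bonds are C1-H4 and C6-S9, and O4-H4 breaks, all in the same step. C1-C6 is a triple bond on the left and a double bond on the right, and O4-S9 goes from a single bond to a double bond. In the product, C6 holds the ethoxy oxygen and the sulfur, C1 is a methylene end, and O4 stays on S9.

The step drawn here, read from left to right, is a syn addition of a sulfenic acid to an alkyne over five centres, giving the vinyl sulfoxide.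

As someone who plans reactions, I have two questions. How high is the barrier for this step? And how far does that number differ from level to level? The saddle point and the minima on both sides were optimised at B3LYP-D3(BJ)/def2-SVP, and every other level here is a single point on those geometries.

To begin, what follows is electronic energy at B3LYP-D3(BJ)/def2-SVP in the gas phase, with each barrier counted from the separated molecules, wherever nothing else is named. The calculation finds a barrier that comes to 3.7 kcal/mol above the separated molecules, in electronic energy at B3LYP-D3(BJ)/def2-SVP in the gas phase. Across the whole step there is a reaction energy of -34.9 kcal/mol between the separate, relaxed molecules of the two sides, in electronic energy at B3LYP-D3(BJ)/def2-SVP in the gas phase.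

Now take the neighbouring level, where the basis set changes and the functional stays. The two molecules face a barrier that comes to 4.0 kcal/mol above the separated molecules, in electronic energy at B3LYP-D3(BJ)/6-31G(d)//B3LYP-D3(BJ)/def2-SVP in the gas phase. Between the two sides of the arrow stands a reaction energy of -40.9 kcal/mol between the separate, relaxed molecules of the two sides, in electronic energy at B3LYP-D3(BJ)/6-31G(d)//B3LYP-D3(BJ)/def2-SVP in the gas phase. What is the shift against the starting level? From B3LYP-D3(BJ)/def2-SVP to B3LYP-D3(BJ)/6-31G(d)//B3LYP-D3(BJ)/def2-SVP the barrier, counted from the separated molecules, moves by 0.3 kcal/mol: the two values count as about the same; both barriers are in electronic energy in the gas phase.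

The basis set stays put for the next level, B3LYP/6-31G(d). Here the step has a barrier that comes to 9.5 kcal/mol above the separated molecules, in electronic energy at B3LYP/6-31G(d)//B3LYP-D3(BJ)/def2-SVP in the gas phase. The two sides are separated by a reaction energy of -35.3 kcal/mol between the separate, relaxed molecules of the two sides, in electronic energy at B3LYP/6-31G(d)//B3LYP-D3(BJ)/def2-SVP in the gas phase. Set against the starting level, from B3LYP-D3(BJ)/def2-SVP to B3LYP/6-31G(d)//B3LYP-D3(BJ)/def2-SVP the barrier, counted from the separated molecules, rises by 5.8 kcal/mol; both barriers are in electronic energy in the gas phase.

One functional remains, with its own basis set, M06-2X/6-311+G(d,p). The step has a barrier that comes to 10.0 kcal/mol above the separated molecules, in electronic energy at M06-2X/6-311+G(d,p)//B3LYP-D3(BJ)/def2-SVP in the gas phase. For the two sides, the calculation gives a reaction energy of -29.9 kcal/mol between the separate, relaxed molecules of the two sides, in electronic energy at M06-2X/6-311+G(d,p)//B3LYP-D3(BJ)/def2-SVP in the gas phase. Set against the starting level once again, from B3LYP-D3(BJ)/def2-SVP to M06-2X/6-311+G(d,p)//B3LYP-D3(BJ)/def2-SVP the barrier, counted from the separated molecules, rises by 6.3 kcal/mol; both barriers are in electronic energy in the gas phase. Outside that comparison, ωB97M-V/def2-TZVP, which benchmarks usually find more accurate, gives this step a barrier of 8.0 kcal/mol and a reaction energy of -40.9 kcal/mol on the same geometries.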